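In `Br[C:10]([CH:1]=[C:6]=[O:3])=[O:2]` the bromine sits on C10, which also carries the acyl oxygen O2 and is joined to C1. C1 bears one hydrogen and is bonded to the ketene carbon C6, and C6 holds the ketene oxygen O3. In `C[C:4]#[CH:5]` the triple bond runs between C4, which carries the methyl group, and C5, which carries a hydrogen.

Which bonds can form between them? The two ends of the chain, O2 and C6, must each find an alkyne carbon, and there are two ways of pairing them. On the substituted carbon at acyl oxygen path, `Br[C:10]([CH:1]=[C:6]=[O:3])=[O:2].C[C:4]#[CH:5]>>C[c:4]1[o:2][c:10](Br)[cH:1][c:6](=[O:3])[cH:5]1`, O2-C4 forms and C6-C5 forms, and the product is `Cc1cc(=O)cc(Br)o1`. On the substituted carbon at ketene carbon path, `Br[C:10]([CH:1]=[C:6]=[O:3])=[O:2].C[C:4]#[CH:5]>>C[c:4]1[c:6](=[O:3])[cH:1][c:10](Br)[o:2][cH:5]1`, O2-C5 forms and C6-C4 forms, and the product is `C[c:4]1[cH:5][o:2][c:10](Br)[cH:1][c:6]1=[O:3]`. Each product drawn holds a six-membered ring. In the one from the acyl oxygen path the methyl group stands next to the ring oxygen; in the other it stands next to the ring carbonyl carbon. The bromine stays on C10 in both. On each path O2-C10 drops to a single bond, C10-C1 rises to a double bond, C1-C6 drops to a single bond and C4-C5 drops to a double bond.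

Which pairing should give the lower barrier? The forecaster reasoned that C6 would be strongly electrophilic between its two cumulated double bonds, and that O2 would be the nucleophilic end of the four-atom unit. The forecaster thought that the methyl group would polarize the triple bond. It reasoned that C5 would carry the larger share of the pi density and would be the better nucleophile, while C4 would tolerate developing positive charge best. The forecaster pictured the bond between C5 and C6 leading, with density draining toward O3 and leaving C4 cation-like. The forecaster reasoned that O2 would then close onto C4 to suit the charges of both partners. The forecaster judged that the bromine would pull density out of the diene and leave the roles of its two ends unchanged. The other pairing should mismatch both polarities, and its transition state should lie higher. The forecaster expected that the substituted carbon at acyl oxygen path would have the lower barrier. The forecaster reasoned that methyl would be only a mild donor, and it guessed a figure for the gap between the two barriers.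

Barriers are counted from the separated molecules; unless something else is named they are given in electronic energy, in the gas phase, at ωB97M-V/def2-TZVP//B3LYP-D3(BJ)/def2-SVP. As to the ranking of the two paths, the blind forecast that the substituted carbon at acyl oxygen path would have the lower barrier holds: the barrier in electronic energy above the separated molecules at ωB97M-V/def2-TZVP//B3LYP-D3(BJ)/def2-SVP in the gas phase on the substituted carbon at ketene carbon path, 26.0 kcal/mol, is higher than that on the substituted carbon at acyl oxygen path, 19.9 kcal/mol. The blind forecast of 3.0 kcal/mol for the gap by which the substituted carbon at acyl oxygen path would lie below the other, both barriers taken in electronic energy above the separated molecules at ωB97M-V/def2-TZVP//B3LYP-D3(BJ)/def2-SVP in the gas phase, came out 3.1 kcal/mol too small.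

What does each path look like at its transition state? The optimised structure of the one saddle point has 2.45 Å for O2-C4 and 1.85 Å for C6-C5 at the transition state of the substituted carbon at acyl oxygen path. By bond order is meant the Wiberg bond order in the IAO basis, at B3LYP-D3(BJ)/def2-SVP. The two forming bonds have made 27% of their change in bond order on average at the transition state of the substituted carbon at acyl oxygen path, and at the transition state of the substituted carbon at acyl oxygen path, C6-C5 is further along than O2-C4.

The rival saddle point has 2.24 Å for O2-C5 and 2.05 Å for C6-C4 at the transition state of the substituted carbon at ketene carbon path. The two forming bonds have made 25% of their change in bond order on average, and at the transition state of the substituted carbon at ketene carbon path, C6-C4 is further along than O2-C5. The transition state is early in both paths.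

Where do the two paths then stand against each other? The substituted carbon at acyl oxygen path is favoured over the substituted carbon at ketene carbon path, of the paths computed, and the barrier in electronic energy above the separated molecules at ωB97M-V/def2-TZVP//B3LYP-D3(BJ)/def2-SVP in the gas phase of the substituted carbon at acyl oxygen path lies 6.1 kcal/mol below that of the substituted carbon at ketene carbon path.

What sets the two saddle points apart? The average progress of the forming bonds comes next: the mean share of their change in bond order that the two forming bonds have made at the transition state of the substituted carbon at ketene carbon path, 25%, and that at the transition state of the substituted carbon at acyl oxygen path, 27%, are about the same. Their balance is the remaining measure at the saddle point, and the synchronicity at the transition state of the substituted carbon at ketene carbon path, 0.59, is larger than that at the transition state of the substituted carbon at acyl oxygen path, 0.27.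

How do the two products compare in energy? The reaction energy in electronic energy between the separate, relaxed molecules of the two sides at ωB97M-V/def2-TZVP//B3LYP-D3(BJ)/def2-SVP in the gas phase on the substituted carbon at ketene carbon path, -45.6 kcal/mol, is higher than that on the substituted carbon at acyl oxygen path, -47.7 kcal/mol.

One more pair of barriers remains to be set side by side: the barrier in electronic energy above the separated molecules at B3LYP-D3(BJ)/def2-SVP in the gas phase on the substituted carbon at acyl oxygen path, 12.3 kcal/mol, is lower than that on the substituted carbon at ketene carbon path, 17.9 kcal/mol.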